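In `C[N+:6](C)([CH2:9][CH3:2])[CH-:3][c:8]1ccc(Cl)cc1`, nitrogen N6 bears a positive formal charge and four carbon groups: two methyl groups, an ethyl group bonded through C9, and C3. C3 bears the negative formal charge and is bonded to C8 of a para-chlorophenyl ring. H2 is one of the hydrogens on C2, the methyl end of the ethyl group, and C9 is its methylene end. The step as drawn is `C[N+:6](C)([CH2:9][CH3:2])[CH-:3][c:8]1ccc(Cl)cc1>>[CH2:2]=[CH2:9].C[N:6](C)[CH2:3][c:8]1ccc(Cl)cc1`. As drawn, from left to right, this step is an alpha',beta elimination of a free ammonium ylide over five centres, the ylide carbon taking the beta hydrogen, giving an alkene and a tertiary amine. Three drawn changes in the single bonds can be read off the two sides: H2-C3 forms, H2-C2 breaks and C9-N6 breaks. C2-C9 rises to a double bond. The two formal charges are absent on the product side, where N6 is a neutral amine nitrogen.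

The saddle point and the minima on both sides were optimised at B3LYP-D3(BJ)/def2-SVP, and every other level is a single point on those geometries. How high is the barrier of this step at each level? What reaction energy goes with it? How far does each number stand from the one at the geometry's own level?

What follows is electronic energy at B3LYP-D3(BJ)/def2-SVP in the gas phase wherever nothing else is named, with each barrier counted from the reactant at its lowest located minimum. For the saddle point as optimised, the calculation gives an 8.8 kcal/mol barrier in electronic energy above the reactant at its lowest located minimum at B3LYP-D3(BJ)/def2-SVP in the gas phase. The first single point yields a 9.6 kcal/mol barrier in electronic energy above the reactant at its lowest located minimum at B3LYP/6-31G(d)//B3LYP-D3(BJ)/def2-SVP in the gas phase. A pair of levels that differ in basis set comes next, and its first member yields a 17.9 kcal/mol barrier in electronic energy above the reactant at its lowest located minimum at M06-2X/6-311+G(d,p)//B3LYP-D3(BJ)/def2-SVP in the gas phase. The second member of that pair yields an 18.2 kcal/mol barrier in electronic energy above the reactant at its lowest located minimum at M06-2X/def2-TZVP//B3LYP-D3(BJ)/def2-SVP in the gas phase. The next single point brings a 12.6 kcal/mol barrier in electronic energy above the reactant at its lowest located minimum at PBE0-D3(BJ)/def2-TZVP//B3LYP-D3(BJ)/def2-SVP in the gas phase. The final one in this sequence brings an 18.7 kcal/mol barrier in electronic energy above the reactant at its lowest located minimum at ωB97M-V/def2-TZVP//B3LYP-D3(BJ)/def2-SVP in the gas phase.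

Now the two ends of the step: the reactant on one side, `C=C` and `CN(C)Cc1ccc(Cl)cc1` on the other. For these two sides the calculation gives a -26.5 kcal/mol reaction energy in electronic energy between the separate, relaxed molecules of the two sides at B3LYP-D3(BJ)/def2-SVP in the gas phase. In the same sequence of levels, the first single point yields a -34.8 kcal/mol reaction energy in electronic energy between the separate, relaxed molecules of the two sides at B3LYP/6-31G(d)//B3LYP-D3(BJ)/def2-SVP in the gas phase. The pair that differs in basis set yields a -25.7 kcal/mol reaction energy in electronic energy between the separate, relaxed molecules of the two sides at M06-2X/6-311+G(d,p)//B3LYP-D3(BJ)/def2-SVP in the gas phase and a -26.3 kcal/mol reaction energy in electronic energy between the separate, relaxed molecules of the two sides at M06-2X/def2-TZVP//B3LYP-D3(BJ)/def2-SVP in the gas phase. The two levels that close the sequence yield a -24.4 kcal/mol reaction energy in electronic energy between the separate, relaxed molecules of the two sides at PBE0-D3(BJ)/def2-TZVP//B3LYP-D3(BJ)/def2-SVP in the gas phase and a -28.4 kcal/mol reaction energy in electronic energy between the separate, relaxed molecules of the two sides at ωB97M-V/def2-TZVP//B3LYP-D3(BJ)/def2-SVP in the gas phase.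

What separates each barrier from the one at the level of the geometry? For the level that opened the sequence, in electronic energy in the gas phase, the change from B3LYP-D3(BJ)/def2-SVP to B3LYP/6-31G(d)//B3LYP-D3(BJ)/def2-SVP moves the barrier, counted from the reactant at its lowest located minimum, by 0.8 kcal/mol, which counts as about the same. For the first member of the pair, in electronic energy in the gas phase, the change from B3LYP-D3(BJ)/def2-SVP to M06-2X/6-311+G(d,p)//B3LYP-D3(BJ)/def2-SVP raises the barrier, counted from the reactant at its lowest located minimum, by 9.1 kcal/mol. For its second member, in electronic energy in the gas phase, the change from B3LYP-D3(BJ)/def2-SVP to M06-2X/def2-TZVP//B3LYP-D3(BJ)/def2-SVP raises the barrier, counted from the reactant at its lowest located minimum, by 9.4 kcal/mol. The next entry in the sequence is this: in electronic energy in the gas phase, the change from B3LYP-D3(BJ)/def2-SVP to PBE0-D3(BJ)/def2-TZVP//B3LYP-D3(BJ)/def2-SVP raises the barrier, counted from the reactant at its lowest located minimum, by 3.8 kcal/mol. For the final level, in electronic energy in the gas phase, the change from B3LYP-D3(BJ)/def2-SVP to ωB97M-V/def2-TZVP//B3LYP-D3(BJ)/def2-SVP raises the barrier, counted from the reactant at its lowest located minimum, by 9.9 kcal/mol.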